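Which groups sit on the reacting atoms of `CC(C)c1cc[c:6](-[c:4]2[n:3][o:9][c:1](=O)[o:7]2)cc1>>CC(C)c1cc[c:6]([N:3]=[C:4]=[O:7])cc1.O=[C:1]=[O:9]`? C6 is a carbon of a benzene ring that has an isopropyl group in the para position. C6 is bonded to C4, a member of a five-membered ring made up of C4, N3, O9, C1 and O7. C1 carries a carbonyl oxygen outside the ring, and N3 and O9 are bonded to each other.

The step drawn here, read from left to right, is a loss of carbon dioxide from a dioxazolone to an isocyanate (the Lossen type).

What stands on each side? On the left there is one molecule, the dioxazolone `CC(C)c1cc[c:6](-[c:4]2[n:3][o:9][c:1](=O)[o:7]2)cc1`, with its benzene ring and its five-membered ring joined through C6-C4. On the right there are two molecules: the isocyanate `CC(C)c1cc[c:6]([N:3]=[C:4]=[O:7])cc1` and carbon dioxide `O=[C:1]=[O:9]`. In the isocyanate, the chain of N3, C4 and O7 hangs on the benzene ring at C6, and the isopropyl group stays para to that carbon. Carbon dioxide is built from C1, O9 and the carbonyl oxygen.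

Which bond is new? C6-N3 forms, and N3 becomes the atom that joins the chain to the benzene ring.

Which bonds are gone? C6-C4 breaks, with C6 passing from C4 to N3. N3-O9 breaks, and C1-O7 breaks. These last two cuts open the five-membered ring and divide its atoms between the two products.

What becomes of the ring bonds that remain? C4-O7 rises to a double bond in the isocyanate, and O9-C1 rises to a double bond in carbon dioxide.

Only the level of the energy changes: the geometries are those of B3LYP-D3(BJ)/def2-SVP; the energies are electronic, in the gas phase; a reaction energy is the difference between the separate, relaxed molecules of the two sides. For this step the calculation gives a reaction energy of -38.7 kcal/mol at M06-2X/def2-TZVP and of -37.1 kcal/mol at ωB97M-V/def2-TZVP, a shift of +1.6 kcal/mol. In this class, with 256 steps counted, the same change of level shifts the reaction energy by +1.6 kcal/mol in the median, by +1.4 kcal/mol to +1.9 kcal/mol in eight of ten; this step, one of those counted, lies inside that span. For a further step in this class, its reaction energy at M06-2X/def2-TZVP plus 1.6 kcal/mol stands for the one at ωB97M-V/def2-TZVP, allowing 0.3 kcal/mol, as far as that span reaches from the median; the margin is on the shift between the two levels alone, not on how accurate either level is. On this step -38.7 kcal/mol plus 1.6 kcal/mol gives -37.1 kcal/mol, which is the value computed at ωB97M-V/def2-TZVP to the tenth.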